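Groups on the reacting atoms in `CO[C:2]1=[CH:5][CH:8]=[CH:7]CC1.O=C[C:6]#[C:1]c1ccccc1>>CO[C@:2]12CC[C@H:7]([CH:8]=[CH:5]1)[C:1](c1ccccc1)=[C:6]2C=O`: C2 carries the methoxy group, C7 carries a hydrogen and a ring methylene, C6 carries the aldehyde group and C1 carries the phenyl ring. C5 and C8 each carry a hydrogen and link C2 to C7, and a two-carbon bridge closes the six-membered ring of the diene on the other side. Two bonds form: C2-C6 and C7-C1. In the drawing, C5-C8 rises to a double bond, while C2-C5 and C8-C7 each drop to a single bond. C6-C1 is triple on the left and double on the right.

As drawn, from left to right, this step is a Diels-Alder reaction with an alkyne as the dienophile. Turning an acyl group about its bond to the alkyne carbon can give more than one saddle point, and only one of them is given here, so its barrier is not shown to be the lowest; a check of eight reactions of amide, aldehyde, trifluoromethyl ketone and diester alkynes (b3lyp-d3bj with def2-svp, up to five starts each) found two to four, the two lowest about the same in height on six, close on two.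

The forecaster reasoned that the methoxy group would raise the diene's occupied orbital and that the aldehyde group would lower the alkyne's empty orbital. The forecaster thought that the ring would lock the diene's shape and that no conformational penalty would be paid. The phenyl group on C1 would have to twist out of conjugation, and the alkyne would be stiffer than an alkene. The forecaster judged these effects against each other and guessed a value for the barrier. For the reaction energy, the forecaster reasoned that two pi bonds going over into two sigma bonds should give a strongly exothermic change. It expected alkyne cases to be more exothermic than alkene ones. It reasoned that the product would give up the diene's conjugation and part of the aldehyde's. It guessed a value for the reaction energy from this balance.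

Before any energy, the convention: the level is ωB97M-V/def2-TZVP//B3LYP-D3(BJ)/def2-SVP in the gas phase, the energies are given in electronic energy and a barrier is counted from the separated molecules, unless something else is named. The calculation puts the saddle point at an 18.2 kcal/mol barrier at ωB97M-V/def2-TZVP//B3LYP-D3(BJ)/def2-SVP in the gas phase, in electronic energy, above the separated molecules. For the climb, the blind forecast of 20.0 kcal/mol for the barrier in electronic energy above the separated molecules at ωB97M-V/def2-TZVP//B3LYP-D3(BJ)/def2-SVP in the gas phase came out 1.8 kcal/mol too high, which counts as a hit.

A second starting point sits at the reactant end of the path: the same saddle point carries a 24.3 kcal/mol barrier at ωB97M-V/def2-TZVP//B3LYP-D3(BJ)/def2-SVP in the gas phase, in electronic energy, above the complex of the two partners. For the distance between the two zeros, counted from the complex of the two partners the barrier in electronic energy at B3LYP-D3(BJ)/def2-SVP in the gas phase is 8.7 kcal/mol higher than counted from the separated molecules. Keep basis-set superposition in mind: with a double-zeta basis, partners that sit close use each other's basis functions, so the complex and the saddle point both come out a few kcal/mol too low relative to the separated molecules.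

How high does this saddle point stand on other levels? Level after level on the same structures (the saddle point and the minima on both sides, from B3LYP-D3(BJ)/def2-SVP), the barrier in electronic energy above the separated molecules in the gas phase reads 11.3 kcal/mol at B3LYP-D3(BJ)/def2-SVP, 23.0 kcal/mol at B3LYP/6-31G(d), 10.4 kcal/mol at B3LYP-D3(BJ)/6-31G(d), 18.7 kcal/mol at M06-2X/def2-TZVP and 18.2 kcal/mol at ωB97M-V/def2-TZVP. Written as a shift, in electronic energy in the gas phase, the change from B3LYP-D3(BJ)/def2-SVP to B3LYP/6-31G(d)//B3LYP-D3(BJ)/def2-SVP raises the barrier, counted from the separated molecules, by 11.7 kcal/mol. A second shift: in electronic energy in the gas phase, the change from B3LYP-D3(BJ)/def2-SVP to B3LYP-D3(BJ)/6-31G(d)//B3LYP-D3(BJ)/def2-SVP moves the barrier, counted from the separated molecules, by 0.9 kcal/mol: the two values count as about the same. And the third: in electronic energy in the gas phase, the change from B3LYP-D3(BJ)/def2-SVP to M06-2X/def2-TZVP//B3LYP-D3(BJ)/def2-SVP raises the barrier, counted from the separated molecules, by 7.4 kcal/mol.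

Solvent comes last, with two continuum treatments for each of two media. Starting with the polar one, the barrier, counted from the separated molecules, moves by 0.6 kcal/mol on the way from the gas phase into a conductor-like polarizable continuum model of acetonitrile, at B3LYP-D3(BJ)/def2-SVP, in electronic energy: the two values count as about the same, and the barrier, counted from the separated molecules, moves by 0.5 kcal/mol on the way from the gas phase into the SMD (solvation model based on density) continuum model of acetonitrile, at B3LYP-D3(BJ)/def2-SVP, in electronic energy: the two values count as about the same. Then, the barrier, counted from the separated molecules, moves by 0.2 kcal/mol on the way from the gas phase into a conductor-like polarizable continuum model of toluene, at B3LYP-D3(BJ)/def2-SVP, in electronic energy: the two values count as about the same, and the barrier, counted from the separated molecules, rises by 1.6 kcal/mol on the way from the gas phase into the SMD (solvation model based on density) continuum model of toluene, at B3LYP-D3(BJ)/def2-SVP, in electronic energy.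

Now the far end of the step. The reaction has a -44.8 kcal/mol reaction energy at ωB97M-V/def2-TZVP//B3LYP-D3(BJ)/def2-SVP in the gas phase, in electronic energy, between the separate, relaxed molecules of the two sides. The blind forecast of -40.0 kcal/mol for the reaction energy in electronic energy between the separate, relaxed molecules of the two sides at ωB97M-V/def2-TZVP//B3LYP-D3(BJ)/def2-SVP in the gas phase came out 4.8 kcal/mol too high. The path shows a -39.2 kcal/mol reaction energy at ωB97M-V/def2-TZVP//B3LYP-D3(BJ)/def2-SVP in the gas phase, in electronic energy, between the minima at the two ends of the path. The geometry's own level shows a -35.0 kcal/mol reaction energy at B3LYP-D3(BJ)/def2-SVP in the gas phase, in electronic energy, between the minima at the two ends of the path.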